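`[CH2:8]=[O+:2][O-:6].C[C:7](c1ccccc1)=[CH2:3]`

Notes to self on one swap. Look at C7 in the two alkenes: `C[C:7](c1ccccc1)=[CH2:3]` has a methyl and a phenyl group on it, and `CC(C)[C:7](C)=[CH2:3]` has a methyl and an isopropyl group. C3 is a plain methylene end in both. The partner is the same each time: `[CH2:8]=[O+:2][O-:6]`, with C8 as its carbon end, O2 in the middle and O6 as its terminal oxygen.

The phenyl reaction as drawn is `[CH2:8]=[O+:2][O-:6].C[C:7](c1ccccc1)=[CH2:3]>>C[C@:7]1(c2ccccc2)[CH2:8][O:2][O:6][CH2:3]1`, and the isopropyl one is `[CH2:8]=[O+:2][O-:6].CC(C)[C:7](C)=[CH2:3]>>CC(C)[C@@:7]1(C)[CH2:8][O:2][O:6][CH2:3]1`. C8-C7 forms and O6-C3 forms. C8-O2 drops to a single bond, and C7-C3 drops to a single bond. The drawn product `C[C:7]1(c2ccccc2)[CH2:8][O:2][O:6][CH2:3]1` has a five-membered ring with two adjacent oxygens, and so does `CC(C)[C:7]1(C)[CH2:8][O:2][O:6][CH2:3]1`. The one change sits on C7 itself, an atom that gains a bond.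

From the structures the forecaster reasoned that positive character would develop at C7 during bond formation. A phenyl group should spread that charge over its ring, while an isopropyl group should offer weaker help. Isopropyl on C7 should also stand in the way of C8, more than a flat phenyl ring would. The forecaster expected the phenyl member to have the lower barrier. The gap was expected to be trimmed, since electronic help should only partly show in an early transition state and the conjugation of the phenyl alkene should offset some of it.

Energies are given in electronic energy at ωB97M-V/def2-TZVP//B3LYP-D3(BJ)/def2-SVP in the gas phase, unless something else is named, and a barrier is counted from the separated molecules. The blind forecast that the phenyl member would have the lower barrier holds: the barrier in electronic energy above the separated molecules at ωB97M-V/def2-TZVP//B3LYP-D3(BJ)/def2-SVP in the gas phase for the phenyl member, -2.8 kcal/mol, is lower than that for the isopropyl member, -0.1 kcal/mol. As for the gap, the blind forecast of 1.5 kcal/mol for the gap by which the phenyl member would lie below the other, both barriers taken in electronic energy above the separated molecules at ωB97M-V/def2-TZVP//B3LYP-D3(BJ)/def2-SVP in the gas phase, came out 1.2 kcal/mol too small, which counts as a hit. The barrier in electronic energy above the separated molecules at ωB97M-V/def2-TZVP//B3LYP-D3(BJ)/def2-SVP in the gas phase of the isopropyl member lies 2.7 kcal/mol above that of the phenyl member.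

Now the transition states, bond by bond. By bond order is meant the Wiberg bond order in the IAO basis, by charge the IAO charge, at B3LYP-D3(BJ)/def2-SVP. The swapped group stands on C7. The bond to look at is C8-C7, with O6-C3 as its partner. At the transition state of the phenyl member, O6-C3 and C8-C7 are about equally far along, and C8-C7 and O6-C3 are about equally far along at the transition state of the isopropyl member. On position along the path, the transition state is early in both members. Set side by side, the two members are about the same in the mean share of their change in bond order that the two forming bonds have made, the charge on C8, the charge on O6, the charge on C7, the charge on C3 and the synchronicity, all at the transition state.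

At the end of the step, the reaction energy in electronic energy between the separate, relaxed molecules of the two sides at ωB97M-V/def2-TZVP//B3LYP-D3(BJ)/def2-SVP in the gas phase for the phenyl member, -67.5 kcal/mol, and that for the isopropyl member, -67.4 kcal/mol, are about the same. For the geometry's own level, the barrier in electronic energy above the separated molecules at B3LYP-D3(BJ)/def2-SVP in the gas phase for the phenyl member, -6.3 kcal/mol, is lower than that for the isopropyl member, -3.8 kcal/mol.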